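`[Pd+:1]([c:4]1nnc(Nc2ccc(cc2)[N+]([O-])=O)cc1Oc1c(C)cc(C)cc1C)(<-[P:2](C)(c1ccccc1)C)<-[OH:6][B-:3]([c:5]1sccc1)(O)O`

Next to Pd1 sit a pyridazine ring, bound at C4, and the oxygen O6 of a borate. That ring also holds a trimethylphenoxy group on the neighbouring carbon and a nitrophenylamino group further round. B3 holds O6, two hydroxyl groups and a thienyl ring. The drawing puts a positive charge on palladium and a negative charge on boron. Here is the step: `[Pd+:1]([c:4]1nnc(Nc2ccc(cc2)[N+]([O-])=O)cc1Oc1c(C)cc(C)cc1C)(<-[P:2](C)(c1ccccc1)C)<-[OH:6][B-:3]([c:5]1sccc1)(O)O>>[Pd:1]([c:4]1nnc(Nc2ccc([N+]([O-])=O)cc2)cc1Oc1c(C)cc(C)cc1C)(<-[P:2](c1ccccc1)(C)C)(<-[OH:6][B:3](O)O)[c:5]1cccs1` What happens here is the transmetalation of an aryl boronate to palladium. The phosphine is dimethylphenylphosphine, bound through P2. At the start C5 is bound to B3 and already reaches the fourth site on Pd1. C5 leaves B3 for Pd1. Both energies and geometries come from OrbMol v2 (a neural network potential).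

The forecaster took Pd1 for a cationic centre with an open site, and saw C5 already leaning into that site opposite P2. Little reorganisation seemed necessary, only a slide of C5 from boron onto palladium across the pre-formed small ring through Pd1, O6, B3 and C5. The thienyl looked electron-rich and its bond to the anionic boron weakened, which made it easy prey for electrophilic palladium, and the forecaster settled on a moderate barrier, raised a little by the strongly donating phosphine and the tight ring. As the bond moved, the forecaster pictured B3 flattening into a neutral, boric-acid-like ligand held weakly through O6, and Pd1 becoming a neutral square-planar centre with a true carbon-palladium bond. Losing the charge separation and filling the vacant site looked strongly downhill, though weaker oxygen donation opposite C4 and the pressure between the neighbouring carbon ligands took back part of the gain. Because the step seemed early-to-middle and downhill, the forecaster placed C5 at the saddle already near Pd1, only a little beyond its final bond, with C5-B3 well stretched.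

Now the calculation. The measure is gas-phase electronic energy, from the starting form. It gives a saddle point 8.2 kcal/mol above the start. One starting conformer lies behind the barrier. The forecast of 9.0 kcal/mol for the barrier proved 0.8 kcal/mol too high. The second minimum sits 10.1 kcal/mol below the first, leaving a barrier of 18.3 kcal/mol for the way back. For end minus start the guess came to -20.0 kcal/mol, 9.9 kcal/mol too low. The potential was trained to match ωB97M-V with def2-TZVPD.

Turning to the geometry, at the top of the barrier C5 stands opposite P2, and O6 opposite C4. Pd1-C5 is 2.32 Å in the starting form, 2.15 Å at the top of the barrier and 2.05 Å in the final form. For the forming bond at the saddle point the forecast was 2.20 Å, 0.05 Å too long. C5-B3 is 1.66 Å in the starting form and 1.97 Å at the top of the barrier. The guess for the breaking bond at the transition state, 1.93 Å, proved 0.04 Å too short. The sum of the three oxygen-boron-oxygen angles at B3 is 330° in the starting form, 342° at the top of the barrier and 360° in the final form. In the starting form Pd1-O6 is 2.12 Å, at the top of the barrier 2.14 Å, and in the starting form Pd1-P2 is 2.23 Å, at the top of the barrier 2.27 Å, in the final form 2.32 Å. Pd1-C4 goes from 1.97 Å through 1.97 Å at the top of the barrier to 1.96 Å. The other steps of the cycle were not calculated.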